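The bonds to be made and broken can be read from the drawn reaction: `COC(=O)[N-:1][N+:7](C)=[CH2:2].C[CH:3]=[CH2:6]>>COC(=O)[N:1]1[N:7](C)[CH2:2][CH2:6][C@H:3]1C`. As drawn, from left to right, this step is a 1,3-dipolar cycloaddition of an azomethine imine to an alkene.

The left side holds two molecules. The first, `COC(=O)[N-:1][N+:7](C)=[CH2:2]`, has a formal negative charge on N1 and a formal positive charge on N7; N7 is double-bonded to C2, a methylene end, and also carries a methyl group, while N1 carries a methoxycarbonyl group. The second, `C[CH:3]=[CH2:6]`, is propene: C3 bears the methyl group and one hydrogen, and C6 is the methylene end of the double bond. The right side holds one molecule, `COC(=O)[N:1]1[N:7](C)[CH2:2][CH2:6][C@H:3]1C`, a five-membered ring with no formal charges. Two bonds form: C2-C6 joins the two methylene carbons, and N1-C3 joins the nitrogen bearing the methoxycarbonyl group to the carbon bearing the methyl group. No bond breaks outright. C2-N7 drops to a single bond, and C6-C3 drops to a single bond. The ring runs N1, N7, C2, C6, C3 and back to N1. In it, C2 and C6 are methylene groups, and C3 is a stereocentre, drawn with one defined configuration.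

By reaction energy is meant the difference between the separate, relaxed molecules of the two sides; the geometries come from B3LYP-D3(BJ)/def2-SVP and stay the same at both levels; the energies are electronic, in the gas phase. For this step the calculation gives a reaction energy of -50.9 kcal/mol at B3LYP-D3(BJ)/def2-SVP and of -42.1 kcal/mol at B3LYP-D3(BJ)/def2-TZVP: a shift of +8.8 kcal/mol. For this class (238 counted steps), the same change of level shifts the reaction energy by +8.8 kcal/mol in the median, by +8.0 kcal/mol to +10.1 kcal/mol in eight of ten; among those counted, this step lies inside that span. On a further step of the class, the reaction energy at B3LYP-D3(BJ)/def2-TZVP is estimated as the one at B3LYP-D3(BJ)/def2-SVP plus 8.8 kcal/mol, allowing 1.3 kcal/mol, as far as that span reaches from the median; such a margin covers the move from one level to the other and says nothing of the error left at the second. On this step -50.9 kcal/mol plus 8.8 kcal/mol gives -42.1 kcal/mol, which is the value computed at B3LYP-D3(BJ)/def2-TZVP to the tenth.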